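Looking at `C[SiH:3](C)[O:9]/[CH:5]=[CH:4]\[C:1](c1ccccc1F)=[O:8]>>C[SiH:3](C)[O:8]/[C:1](c1ccccc1F)=[CH:4]\[CH:5]=[O:9]`, the forecaster thought of one silicon handed from oxygen to oxygen.

The step drawn here, read from left to right, is a 1,5-shift of a silyl group between the two oxygens of a silyl enol ether of a 1,3-dicarbonyl compound.

Read the drawing the way you would read any scheme. On the left, Si3 carries two methyl groups and a hydrogen and sits on O9. O9 is joined to C5, C5 is double-bonded to C4, and C4 is joined to C1. C1 holds O8 as a ketone and also bears a phenyl ring with one fluorine on it. On the right, Si3 sits on O8 and C5 has become an aldehyde carbon. O8-Si3 forms and O9-Si3 breaks. In the drawing, C1-C4 rises to a double bond and C5-O9 rises to a double bond. O8-C1 drops to a single bond and C4-C5 drops to a single bond.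

The forecaster pictured a silicon with five neighbours at the transition state. It reasoned that silicon should tolerate this readily. It argued that the cis chain should keep the two oxygens close. The forecaster concluded that both points should hold the barrier down. The two ends of the step were expected to lie close in energy. It reasoned that each end should gain from conjugation with the aryl ring. A transfer that looks this symmetric would put the transition state near the middle. Both silicon-oxygen bonds should then be stretched to a similar degree. The forecaster expected O8-Si3 to be somewhat longer than O9-Si3, since the product side should lie slightly uphill, but this reasoning runs Hammond's postulate backwards: an uphill step points to a later transition state and so to a shorter forming bond.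

Now to the computed structures, beginning with the bond that breaks. The reactant end has an O9-Si3 distance of 1.72 Å at the reactant end of the path, and the saddle point has an O9-Si3 distance of 1.91 Å at the transition state. The forecast of 1.88 Å for O9-Si3 is 0.03 Å shorter than the calculated value and counts as a hit.

The bond that forms comes next. The product end has an O8-Si3 distance of 1.72 Å at the product end of the path, and the saddle point has an O8-Si3 distance of 1.94 Å at the transition state. The forecast of 1.96 Å for O8-Si3 is 0.02 Å longer than the calculated value and counts as a hit. O8-Si3 at the transition state, 1.94 Å, and O9-Si3, 1.91 Å, are about the same.

How far have the bonds come at that point? The charges are IAO charges and the bond orders are of Wiberg's kind, in the IAO basis, at B3LYP-D3(BJ)/def2-SVP. Around silicon the structure shows O8-Si3 with a bond order of 0.45 at the transition state and O9-Si3 with a bond order of 0.46. Along the chain stand C1-C4 with a bond order of 1.31 and C5-O9 with a bond order of 1.42. The other two chain bonds are O8-C1 with a bond order of 1.39 and C4-C5 with a bond order of 1.41.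

The charges come next, each pair running from the start of the path to the saddle point. The oxygen that starts on silicon shows a charge of -0.52 e on O9 at the reactant end of the path and a charge of -0.46 e on O9 at the transition state. The ketone oxygen shows a charge of -0.46 e on O8 at the reactant end of the path and a charge of -0.47 e on O8 at the transition state. Silicon itself shows a charge of 1.15 e on Si3 at the reactant end of the path and a charge of 1.13 e on Si3 at the transition state.

Now the progress of the two silicon contacts. O8-Si3 has made 61% of its change in bond order, and O9-Si3 has made 36% of its change in bond order. The two forming and breaking bonds have made 48% of their change in bond order on average, with a synchronicity of 0.75 at the transition state. The blind forecast that the transition state would be central holds: this is a central transition state.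

Energies come at the end. Energies are given in electronic energy at M06-2X/def2-TZVP//B3LYP-D3(BJ)/def2-SVP in the gas phase, unless something else is named, and a barrier is counted from the minimum at the reactant end of the path. The calculation finds a 0.4 kcal/mol reaction energy in electronic energy between the minima at the two ends of the path at M06-2X/def2-TZVP//B3LYP-D3(BJ)/def2-SVP in the gas phase.

Continuum solvent is the next check. Going from the gas phase to the SMD (solvation model based on density) continuum model of toluene at B3LYP-D3(BJ)/def2-SVP, in electronic energy, moves the barrier, counted from the reactant at its lowest located minimum, by 0.3 kcal/mol, which counts as about the same. Going from the gas phase to the SMD (solvation model based on density) continuum model of acetonitrile at B3LYP-D3(BJ)/def2-SVP, in electronic energy, moves the barrier, counted from the reactant at its lowest located minimum, by 0.7 kcal/mol, which counts as about the same.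

As for the climb itself, keeping the structures of the saddle point and of the minima on both sides as B3LYP-D3(BJ)/def2-SVP gave them, the barrier in electronic energy above the minimum at the reactant end of the path in the gas phase is 7.3 kcal/mol at B3LYP-D3(BJ)/def2-SVP, 7.4 kcal/mol at M06-2X/6-31G(d), 6.3 kcal/mol at PBE0-D3(BJ)/def2-TZVP, 9.4 kcal/mol at ωB97X-D/6-311+G(d,p) and 8.6 kcal/mol at M06-2X/def2-TZVP. The blind forecast of 22.0 kcal/mol for the barrier in electronic energy above the minimum at the reactant end of the path at M06-2X/def2-TZVP//B3LYP-D3(BJ)/def2-SVP in the gas phase lies 13.4 kcal/mol over the calculated value.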